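Question: for the step `C=[C:5]([OH:1])[N:6](N)[O:7]O>>C=[C:5]([O:7]O)[N:6](N)[OH:1]`, how high is the barrier, how long are the two nitrogen-oxygen contacts at the saddle point, and where on the path does the saddle point sit?

The forecaster could see the two drawn structures, the four bonds that change, and the method and medium asked for. It could see no energy, no distance and no bond order. In the reactant `C=[C:5]([OH:1])[N:6](N)[O:7]O` the carbon C5 carries a terminal methylene group, the hydroxyl oxygen O1 and the nitrogen N6. N6 in turn carries an amino group and the hydroperoxy group through O7. In the product `C=[C:5]([O:7]O)[N:6](N)[OH:1]` the two oxygen groups have changed places. C5-O1 breaks and N6-O1 forms. N6-O7 breaks and C5-O7 forms. The bond between C5 and N6 is drawn the same on both sides, and the reacting atoms C5, O1, N6 and O7 form a ring of four atoms at the transition state.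

From this the forecaster reasoned toward a barrier. It pictured both oxygens sliding sideways across the carbon-nitrogen bond at once, and it thought that poor orbital overlap in such a four-centre arrangement should make the passage costly. Against that, the forecaster judged the bond from nitrogen to the hydroperoxy oxygen to be weak from the outset, and it thought that lone-pair repulsion from the amino group should loosen this bond further. The forecaster argued that the neighbouring double bond could steady C5 as the hydroxyl group departs, which is probably mistaken, since C5 is itself part of that double bond and so is vinylic, not allylic. It expected the breaking of the carbon-oxygen bond to be the expensive part. Weighing these points, the forecaster concluded that the moderating features should keep the barrier within reach of a thermal reaction.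

For the geometry, the forecaster reasoned that weak nitrogen-oxygen bonds should give long distances at the saddle point, and it expected the breaking contact to be somewhat the shorter of the two. The forecaster assumed that the exchange would cost or release next to nothing, and it pictured each oxygen about midway between its two partners. The saddle point should then lie in the middle of the path.

Now the calculation, geometry first. At the outset the optimised structure has N6-O7 at 1.36 Å at the reactant end of the path and C5-O1 at 1.34 Å. The new contact from the hydroxyl oxygen to nitrogen appears at the saddle point as N6-O1 at 1.99 Å at the transition state. On this distance, the forecast of 1.95 Å for N6-O1 is 0.04 Å shorter than the calculated value and counts as a hit. The departing hydroperoxy oxygen is found with N6-O7 at 2.25 Å. The forecast of 1.85 Å for N6-O7 is 0.40 Å shorter than the calculated value. The guess that the breaking nitrogen-oxygen contact would be the shorter of the two does not hold. The two contacts to carbon complete the ring with C5-O7 at 1.95 Å and C5-O1 at 1.84 Å.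

The energy comes next, and its convention has to be fixed: the level is ωB97M-V/def2-TZVP//B3LYP-D3(BJ)/def2-SVP in the gas phase and the energies are given in electronic energy, unless something else is named; a barrier is counted from the minimum at the reactant end of the path. The climb to the four-membered ring is a barrier in electronic energy above the minimum at the reactant end of the path at ωB97M-V/def2-TZVP//B3LYP-D3(BJ)/def2-SVP in the gas phase that comes to 97.3 kcal/mol. As to that height, the blind forecast of 38.0 kcal/mol for the barrier in electronic energy above the minimum at the reactant end of the path at ωB97M-V/def2-TZVP//B3LYP-D3(BJ)/def2-SVP in the gas phase lies 59.3 kcal/mol under the calculated value. Between the two ends of the path the calculation finds a reaction energy in electronic energy between the minima at the two ends of the path at ωB97M-V/def2-TZVP//B3LYP-D3(BJ)/def2-SVP in the gas phase that comes to 18.1 kcal/mol. At this level and between these minima, the exchange is more uphill than the forecaster assumed.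

How far has each bond come at the saddle point? For what follows, the charges are IAO charges and the bond orders are of Wiberg's kind, in the IAO basis, at B3LYP-D3(BJ)/def2-SVP. Of the two breaking bonds, N6-O7 has covered 91% of the way to its product bond order at the transition state, and C5-O1 has covered 65% of the way to its product bond order. Of the two forming bonds, N6-O1 has covered 29% of the way to its product bond order, and C5-O7 has covered 33% of the way to its product bond order. On average the four forming and breaking bonds stand at 54% of their change in bond order. Concerning the place of the saddle point on the path, the blind forecast that the transition state would be central holds: the transition state is central.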